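`C[O:4][C@:3]1(C)[N:8]=[N:5]1`

The carbon C3 carries two groups as drawn, a methoxy group bound through O4 and a methyl group, and its other two bonds are to the nitrogens N5 and N8 of a three-membered ring. The step as drawn is `C[O:4][C@:3]1(C)[N:8]=[N:5]1>>C[O:4][C:3]C.[N:8]#[N:5]`. The step drawn here, read from left to right, is a loss of dinitrogen from a diazirine to a carbene. On the left stands one molecule, the diazirine `C[O:4][C:3]1(C)[N:8]=[N:5]1`, whose ring is made of C3, N5 and N8, with a double bond between the two nitrogens. On the right stand two molecules: the carbene `C[C:3][O:4]C` and dinitrogen `[N:8]#[N:5]`. Two bonds break, C3-N8 and C3-N5, and the product side has no bond between atoms that were apart on the left. N8-N5 rises to a triple bond. C3 has four neighbours in the diazirine and two in the carbene, O4 and the methyl carbon. One set of geometries, optimised at B3LYP-D3(BJ)/def2-SVP, serves both levels; the energies are electronic, in the gas phase; each reaction energy is taken between the separate, relaxed molecules of the two sides. The reaction energy of this step is 1.0 kcal/mol at M06-2X/def2-TZVP, -1.7 kcal/mol at ωB97M-V/def2-TZVP: a shift of -2.7 kcal/mol; the reaction energy's sign turns between the two levels. In this class, with 107 steps counted, the shift has a median of -2.6 kcal/mol, eight of ten from -2.9 kcal/mol to -1.8 kcal/mol; this step is among those counted and lies inside that span. As to a further step of the class, the class's rule gives that step's reaction energy at ωB97M-V/def2-TZVP as the one at M06-2X/def2-TZVP less 2.6 kcal/mol; 0.8 kcal/mol is the margin, as far as that span reaches from the median; what the margin covers is the shift's spread among the counted steps, not the error of either level. Applied to this step, the rule turns 1.0 kcal/mol into -1.6 kcal/mol (less 2.6 kcal/mol), against -1.7 kcal/mol at ωB97M-V/def2-TZVP; the two values lie 0.1 kcal/mol apart, inside the margin.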